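How far along its path does the saddle point of this step lie, and does it stand with the others of its class?

Let us begin at the reactant end of the path, before any bond has started to change, and look at the reaction as drawn: `CC(C)(C)[C:8](=[CH2:4])[CH2:1][O:5][C:3]#[N:9]>>CC(C)(C)[C:8]([CH2:4][N:9]=[C:3]=[O:5])=[CH2:1]`. The step drawn here, read from left to right, is a [3,3]-sigmatropic rearrangement of an allylic cyanate or thiocyanate to an isocyanate or isothiocyanate.

At that end of the path the molecule is `[CH2:4]=[C:8]([CH2:1][O:5][C:3]#[N:9])C(C)(C)C`. Read its reacting atoms as a chain of six: C4, C8, C1, O5, C3, N9. C4 is a methylene end, double-bonded to C8. C8 is joined by a single bond to C1, a second methylene carbon, and C1 carries O5. O5 is singly bonded to C3, and C3 is triple-bonded to N9, which closes the chain. The atoms O5, C3 and N9 make up the cyanate group, and C4, C8 and C1 make up the allyl part that holds it.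

What else sits on these atoms? C8 bears a tert-butyl group, the one substituent on the reacting atoms beyond hydrogen. C1 and C4 each carry two hydrogens, and O5, C3 and N9 carry nothing further.

The other end of the path is `[CH2:1]=[C:8]([CH2:4][N:9]=[C:3]=[O:5])C(C)(C)C`. Compare the connections atom by atom. N9 now sits on C4, a new link between the two ends of the chain: N9-C4 forms. O5 has left C1: O5-C1 breaks. One bond forms and one bond breaks, and four others change order. C3-O5 rises to a double bond. N9-C3 drops to a double bond from the triple bond of the reactant. C1-C8 rises to a double bond, and C8-C4 drops to a single bond. The tert-butyl group stays on C8 throughout. C1 is now the methylene end, and C4 is a methylene carbon between C8 and N9, holding the isocyanate group at its nitrogen.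

At the saddle point the reacting atoms form a ring of six atoms: C1, C8, C4, N9, C3, O5, in that order around it. The two bonds to follow along the path are N9-C4 and O5-C1. How far has each come at that point, and where does that put the step among its like?

At B3LYP-D3(BJ)/def2-SVP in the gas phase: electronic energies, counted from the minimum at the reactant end of the path; a bond's progress is the share made of its change in Wiberg bond order between the path's two ends. The step has a barrier of 14.9 kcal/mol and a reaction energy of -29.9 kcal/mol. At the saddle point N9-C4 measures 2.42 Å (bond order 0.19) and O5-C1 measures 2.04 Å (bond order 0.34). The 162 steps of its class, computed alike, have a median of 38% for how far the two forming and breaking bonds have come at the saddle point, and eight of ten lie between 34% and 41%; here it is 39% on the mean: this step lies inside that span. These steps split at their median reaction energy, -29.8 kcal/mol: the more downhill half has its saddle points at a median of 36%, the other half at 40%: in this class the bonds have come less far at the saddle points of the more downhill steps; this step is of the more downhill half. Beside two other classes computed alike, from the most downhill on, each with its median reaction energy and the median of how far the bonds have come at its saddle points: a 1,3-dipolar cycloaddition of an azomethine ylide to an alkyne, 123 steps: -67.2 kcal/mol, 21%; this step's class, 162 steps: -29.8 kcal/mol, 38%; a four-electron ring opening of a 1-azetine, 284 steps: -6.2 kcal/mol, 46%. Within 4 points of the median of this step's class: there lie eight of ten or more of its steps, and so much a next step of the class has to allow for; less far the more downhill that next step is.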